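`C/[CH:3]=[C:4](C)\[N:1]=[CH:7]\C`

The bonds to be made and changed join the labelled atoms C3, C4, N1 and C7 of `C/[CH:3]=[C:4](C)\[N:1]=[CH:7]\C>>C[CH:3]1[C:4](C)=[N:1][CH:7]1C`. This step is classed by the bonds that change in it: a carbon-carbon bond forms, a carbon-nitrogen single bond becomes a double bond, a carbon-carbon double bond becomes a single bond and a carbon-nitrogen double bond becomes a single bond; the other members are steps that start from one molecule, taken from a public data set and computed anew, that share this pattern. The sorting looks at the changing bonds and at which of them share an atom, at nothing beyond in the molecule; the members hold up to 10 non-hydrogen atoms. The reactant is an open-chain azadiene whose backbone runs C3, C4, N1, C7, with a double bond at each end of that run and a single bond between C4 and N1 in the middle. C3 bears one hydrogen and a methyl group; C4 bears a methyl group and no hydrogen; C7 bears one hydrogen and a methyl group; N1 bears no hydrogen and no other substituent. The two ends of the run, C3 and C7, share no bond in the reactant. In the step the new bond C7-C3 forms and joins these ends. C4-C3 drops to a single bond, C4-N1 rises to a double bond and C7-N1 drops to a single bond. The product is a four-membered ring of C3, C4, N1 and C7 whose one double bond lies between C4 and N1, and C3 and C7 now each bear four single bonds. Measured from the minimum at the reactant end of the path, the two barriers share one level, B3LYP-D3(BJ)/def2-SVP in the gas phase, which also gave geometries and harmonic frequencies; in this class one molecule passes through the saddle point. The zero-point energy is the vibrational energy left at absolute zero; the saddle point's share less the starting point's is added to the electronic barrier. With zero-point energy the barrier of this step reads 41.3 kcal/mol, in electronic energy 42.3 kcal/mol: they differ by the correction, -1.0 kcal/mol. Four in five of 190 counted steps of the class show a correction from -1.7 kcal/mol to -0.4 kcal/mol, median -0.9 kcal/mol; this step's correction lies inside that range. A margin of 0.8 kcal/mol around the electronic barrier less 0.9 kcal/mol took in at least four in five of these steps: keep it for a further step. Applied here the rule yields 41.4 kcal/mol, the calculation 41.3 kcal/mol; that leaves 0.1 kcal/mol, which is inside the margin.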